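What exactly changes between the two sides of this step, atom by atom?

Let us start with the groups at the reacting atoms, reading them from the drawing: `c1coc([Se:4]c2ncco2)n1.CC(C)[C:8](=[O:6])[O:9][OH:5]>>c1coc([Se:4](c2ncco2)=[O:5])n1.CC(C)[C:8]([OH:6])=[O:9]`.

The step drawn here, read from left to right, is an oxidation of a selenide to the selenoxide by a peracid.

Take the left side one molecule at a time. The selenide carries two oxazole rings, each of five atoms with one ring oxygen and one ring nitrogen. In each ring, Se4 is bonded to the carbon that stands between those two ring atoms, and Se4 bears no oxygen. The peracid has an isopropyl group on C8. C8 has a double bond to O6 and a single bond to O9, O9 is bonded to O5, and O5 carries H5.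

Now the right side. One product is the selenoxide, with O5 doubly bonded to Se4 beside the two oxazole rings. The other product is the carboxylic acid with the isopropyl group on C8, and the former H5 sits on O6 there.

Next, compare the two sides bond by bond. Two bonds are new on the product side, Se4-O5 and H5-O6. Two are gone, the oxygen-oxygen bond O5-O9 and the O5-H5 bond. O5 passes from O9 to Se4, and H5 passes from O5 to O6. At the carbon, O9-C8 rises to a double bond and C8-O6 drops to a single bond. O9 is the carbonyl oxygen of the acid, and O6 is its hydroxyl oxygen.

Each reaction energy is taken between the separate, relaxed molecules of the two sides; the geometries come from B3LYP-D3(BJ)/def2-SVP and stay the same at both levels; the comparison is of electronic energies in the gas phase.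

This step's reaction energy reads -13.4 kcal/mol at B3LYP-D3(BJ)/def2-SVP and -20.6 kcal/mol at B3LYP-D3(BJ)/def2-TZVP; that is a shift of -7.2 kcal/mol.

For this class (47 counted steps), the median shift is -7.0 kcal/mol, with eight of ten between -7.6 kcal/mol and -5.8 kcal/mol; this step is not among those counted; it lies inside that span.

On a further step of the class, take 7.0 kcal/mol off its reaction energy at B3LYP-D3(BJ)/def2-SVP to estimate the one at B3LYP-D3(BJ)/def2-TZVP, allowing 1.2 kcal/mol (how far that span reaches from its median); what the margin covers is the shift's spread among the counted steps, not the error of either level.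

Worked on this step, -13.4 kcal/mol less 7.0 kcal/mol makes -20.4 kcal/mol, where B3LYP-D3(BJ)/def2-TZVP gives -20.6 kcal/mol; the two values lie 0.2 kcal/mol apart, inside the margin; the rule aside, 7.2 kcal/mol separates the value at B3LYP-D3(BJ)/def2-SVP from the value at B3LYP-D3(BJ)/def2-TZVP.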